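Take the bonds in the step `CC(C)C[N:5]1[C:7](=O)[CH2:2][C:6]1(C)C>>CC(C)C[N:5]=[C:7]=O.C[C:6](C)=[CH2:2]`: C2-C7 breaks, and C6-N5 breaks. In the same step C2-C6 rises to a double bond, and N5-C7 rises to a double bond. The step drawn here, read from left to right, is a [2+2] cycloreversion of a beta-lactam to an alkene and an isocyanate.

Now look at what sits on those atoms. The reactant is a four-membered ring. The ring runs from N5 through C7 and C2 to C6 and back to N5. C6 carries two methyl groups, C2 is a methylene, C7 is the carbonyl carbon, and N5 carries the isobutyl group. The two breaking bonds lie opposite each other in the ring: C6-N5 ties the carbon with the two methyl groups to the nitrogen, and C2-C7 ties the methylene to the carbonyl carbon.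

What do you need to ask? Do the two bonds go in one motion, or does an intermediate lie between reactant and products? Which of them moves first? And where between the two ends does the transition state stand?

Start with the path itself. The path has a single stage.

What lengths do you begin from? You begin from C2-C7 measuring 1.54 Å at the reactant end of the path and C6-N5 measuring 1.48 Å. And at the top? The optimised structure has lengths of 1.84 Å for C2-C7 and 2.36 Å for C6-N5 at the transition state.

Now a second measure. The charges are IAO charges and the bond orders are of Wiberg's kind, in the IAO basis, at B3LYP-D3(BJ)/def2-SVP. How far has each bond come? The bond order of C6-N5 at the transition state, 0.12, is smaller than that of C2-C7, 0.51. As progress, C6-N5 has covered 87% of the way to its product bond order at the transition state, while C2-C7 has covered 45% of the way to its product bond order. Along the path C6-N5 changes before C2-C7. On average the two breaking bonds stand at 66% of their change in bond order at the transition state, and the saddle point is late.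

Which end of the breaking C6-N5 bond takes up the electrons? The nitrogen end shows N5 with a charge of -0.20 e at the reactant end of the path and N5 with a charge of -0.47 e at the transition state. The carbon end shows C6 with a charge of 0.16 e at the reactant end of the path and C6 with a charge of 0.24 e at the transition state.

Now for the energy. The setting, unless another is named: electronic energy, ωB97M-V/def2-TZVP//B3LYP-D3(BJ)/def2-SVP, the gas phase, with a barrier measured from the reactant at its lowest located minimum. How high is the climb? The calculation gives a barrier that comes to 53.4 kcal/mol above the reactant at its lowest located minimum, in electronic energy at ωB97M-V/def2-TZVP//B3LYP-D3(BJ)/def2-SVP in the gas phase. And where does the step end? In the calculation the step ends with a reaction energy that comes to 19.9 kcal/mol between the separate, relaxed molecules of the two sides, in electronic energy at ωB97M-V/def2-TZVP//B3LYP-D3(BJ)/def2-SVP in the gas phase.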